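The reacting carbons are a methyl group and a methylene end, and an ortho-fluorophenyl ring sits on the middle carbon of the chain between them: `Fc1ccccc1[C:10](=[CH:6]/[CH:9]=[CH2:3])/[CH:7]=[CH:11]\[CH3:8]>>Fc1ccccc1[C:10](/[CH:6]=[CH:9]\[CH3:3])=[CH:7]/[CH:11]=[CH2:8]`. On the left, C8 is the methyl carbon, bonded to C11, and it carries H8. C3 is the methylene end, bonded to C9. The ring stands on C10, three bonds along the chain from either end.

What must change? H8-C8 breaks and H8-C3 forms. C9-C3 drops to a single bond, C6-C9 rises to a double bond, C10-C6 drops to a single bond, C7-C10 rises to a double bond, C11-C7 drops to a single bond and C8-C11 rises to a double bond.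

The step drawn here, read from left to right, is a [1,7]-sigmatropic hydrogen shift.

How high should the barrier be? The forecaster pictured the chain folding into a helix so that H8 could bridge C3 and C8. It argued that a long and flexible chain should ease that fold. It reasoned that the ring on C10 would neither help nor hinder the migration. It judged the fluorine too remote to matter.

And where should the step end? The forecaster reasoned that the product was the same molecule as the reactant. It expected the two sides to stand level in energy.

Now the height of the saddle point. Energies are given in electronic energy at ωB97M-V/def2-TZVP//B3LYP-D3(BJ)/def2-SVP in the gas phase, unless something else is named, and a barrier is counted from the reactant at its lowest located minimum. The calculation finds a 27.4 kcal/mol barrier in electronic energy above the reactant at its lowest located minimum at ωB97M-V/def2-TZVP//B3LYP-D3(BJ)/def2-SVP in the gas phase. The blind forecast of 24.0 kcal/mol for the barrier in electronic energy above the reactant at its lowest located minimum at ωB97M-V/def2-TZVP//B3LYP-D3(BJ)/def2-SVP in the gas phase lies 3.4 kcal/mol under the calculated value.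

Which kind of energy is meant? With zero-point energy the step shows a 25.2 kcal/mol barrier in electronic energy with zero-point energy above the reactant at its lowest located minimum at ωB97M-V/def2-TZVP//B3LYP-D3(BJ)/def2-SVP in the gas phase. The enthalpy of activation is the heat content of the saddle point minus that of the reactant, that is, the electronic energy with zero-point and thermal terms included. As an enthalpy, the step carries a 24.1 kcal/mol barrier in enthalpy above the reactant at its lowest located minimum at ωB97M-V/def2-TZVP//B3LYP-D3(BJ)/def2-SVP in the gas phase. Free energy brings a 26.7 kcal/mol barrier in free energy (harmonic, 1 atm) above the reactant at its lowest located minimum at ωB97M-V/def2-TZVP//B3LYP-D3(BJ)/def2-SVP in the gas phase. Grimme's treatment of the low modes brings a 26.4 kcal/mol barrier in free energy (low modes after Grimme, 1 atm) above the reactant at its lowest located minimum at ωB97M-V/def2-TZVP//B3LYP-D3(BJ)/def2-SVP in the gas phase. At the other standard state, the harmonic treatment stands at a 26.7 kcal/mol barrier in free energy (harmonic, 1 M) above the reactant at its lowest located minimum at ωB97M-V/def2-TZVP//B3LYP-D3(BJ)/def2-SVP in the gas phase, and the low-mode treatment at a 26.4 kcal/mol barrier in free energy (low modes after Grimme, 1 M) above the reactant at its lowest located minimum at ωB97M-V/def2-TZVP//B3LYP-D3(BJ)/def2-SVP in the gas phase.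

Where does the count start? So far it has started from the lowest minimum of the reactant. The minimum at the reactant end of the path is a second starting point, and from it the step has a 23.3 kcal/mol barrier in electronic energy above the minimum at the reactant end of the path at ωB97M-V/def2-TZVP//B3LYP-D3(BJ)/def2-SVP in the gas phase.

Where does the step lead? The step has a 0.0 kcal/mol reaction energy in electronic energy between the separate, relaxed molecules of the two sides at ωB97M-V/def2-TZVP//B3LYP-D3(BJ)/def2-SVP in the gas phase. The blind forecast of 0.0 kcal/mol for the reaction energy in electronic energy between the separate, relaxed molecules of the two sides at ωB97M-V/def2-TZVP//B3LYP-D3(BJ)/def2-SVP in the gas phase is exactly the calculated value and counts as a hit. The path shows a -0.3 kcal/mol reaction energy in electronic energy between the minima at the two ends of the path at ωB97M-V/def2-TZVP//B3LYP-D3(BJ)/def2-SVP in the gas phase. Its ends also show a -0.6 kcal/mol reaction energy in electronic energy between the minima at the two ends of the path at B3LYP-D3(BJ)/def2-SVP in the gas phase.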